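The bonds to be made in `O=c1o[cH:5][c:7](C(F)(F)F)[cH:3][cH:8]1.FC(F)[C:1]#[CH:9]>>O=C1O[C@H:5]2[C:7](C(F)(F)F)=[CH:3][C@@H:8]1[CH:9]=[C:1]2C(F)F` are C8-C9 and C5-C1, two new carbon-carbon single bonds, and the drawing shows no bond that breaks. On the left stand a pyrone and a terminal alkyne. As drawn, from left to right, this step is a Diels-Alder reaction of a 2-pyrone with an alkyne. The pyrone is a six-membered ring of one oxygen and five carbons. Going round from the ring oxygen, the ring runs through C5, C7, C3 and C8 to the carbonyl carbon, which is bonded to that oxygen again. C5 carries a hydrogen and is bonded to the ring oxygen. C8 carries a hydrogen and is bonded to the carbonyl carbon. The two reacting ring carbons are thus the ends of the four-carbon stretch C5, C7, C3, C8. C7, next to C5, bears the trifluoromethyl group, and C3, next to C8, bears a hydrogen. In the alkyne, C9 is the terminal carbon with its one hydrogen, and C1 is the inner carbon, which bears the difluoromethyl group. The pairing as drawn joins the terminal carbon C9 to C8, the ring carbon next to the carbonyl carbon, and joins C1 to C5, the ring carbon next to the ring oxygen. Inside the ring, C7-C5 drops to a single bond. C8-C3 drops to a single bond as well, and C3-C7 rises to a double bond. The triple bond C9-C1 ends as a double bond. In the product, C5 and C8 are bridgehead carbons, and each has four single bonds, one of them to hydrogen. Three bridges of two atoms each link them: the ring oxygen with the carbonyl carbon, C7 with C3, and C1 with C9. C5 is now bonded to both C7, with its trifluoromethyl group, and C1, with its difluoromethyl group.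

How far a bond has come means the share that it has made of its change in Wiberg bond order between the path's two ends; energies are electronic, at B3LYP-D3(BJ)/def2-SVP, in the gas phase, counted from the complex of the two partners. 24.3 kcal/mol is the barrier, -34.6 kcal/mol the reaction energy. The saddle point has C8-C9 at 2.27 Å (bond order 0.32) and C5-C1 at 2.20 Å (bond order 0.33). At the saddle point the two forming bonds have come 33% of their way on the mean; its class, 375 steps computed alike, has a median of 33%, with eight of ten from 31% to 34%: this step lies at that median. Cut in two at their median reaction energy, -32.2 kcal/mol, these steps part so: the more downhill half has its saddle points at a median of 32%, the other half at 34%: in this class the bonds have come less far at the saddle points of the more downhill steps; this step is of the more downhill half. Its class beside two others computed alike, in the order of their median reaction energies; each gives that median and the median of how far the bonds have come at the saddle points: a 1,3-dipolar cycloaddition of a nitrile ylide to an alkene, 171 steps: -61.9 kcal/mol, 23%; this step's class, 375 steps: -32.2 kcal/mol, 33%; an addition of a carboxylic acid to a carbodiimide over a ring of six, giving the O-acylisourea, 47 steps: -5.9 kcal/mol, 48%. In this step's class the bonds have come within 2 points of the class's median in eight of ten or more of the steps: so much to allow for on a next step of the class; less far the more downhill that next step is. At the more reliable ωB97M-V/def2-TZVP the median reaction energy for the 1,3-dipolar cycloaddition of a nitrile ylide to an alkene would be about -70 kcal/mol in place of -61.9 kcal/mol.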